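`O=c1o[cH:6][cH:9][c:5](-c2ccccc2)[cH:7]1.FC(F)(F)[C:2]#[CH:8]>>O=C1O[C@@H:6]2[CH:9]=[C:5](c3ccccc3)[C@H:7]1[C:2](C(F)(F)F)=[CH:8]2`

`O=c1o[cH:6][cH:9][c:5](-c2ccccc2)[cH:7]1.C[C:2]#[CH:8]>>C[C:2]1=[CH:8][C@H:6]2OC(=O)[C@@H:7]1[C:5](c1ccccc1)=[CH:9]2`

Each of the two reactions drawn here, read from left to right, is a Diels-Alder reaction of a 2-pyrone with an alkyne.

In the trifluoromethyl member and in the methyl member alike, the pyrone is the same molecule, `O=c1[cH:7][c:5](-c2ccccc2)[cH:9][cH:6]o1`. Its six-membered ring holds five carbons and one oxygen. The ring runs from the ring oxygen through C6, C9, C5 and C7 to the carbonyl carbon, and C5 carries a phenyl group. The partner is a terminal alkyne, `[CH:8]#[C:2]C(F)(F)F` in the trifluoromethyl member and `[CH:8]#[C:2]C` in the methyl member; its triple bond joins C2 and C8, and C8 carries a hydrogen.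

Two bonds form in both reactions: C7-C2 and C6-C8. As drawn, no bond breaks. Within the pyrone ring, C5-C9 rises to a double bond, and C7-C5 and C9-C6 each drop to a single bond; C2-C8 drops to a double bond.

The one group that is changed stands on C2: a trifluoromethyl group in the trifluoromethyl member, a methyl group in the methyl member. It sits directly on a reacting atom: C2 is an end of the new bond C7-C2.

Each product is a bridged bicycle with C6 and C7 as bridgeheads. Three bridges of two atoms join them: the ring oxygen with the carbonyl carbon, C9 with C5, and C8 with C2. The phenyl group stands on C5 and the changed group on C2, in separate bridges.

No lower barrier is named where the two lie within 1.0 kcal/mol; a barrier means, for both members, the height above the separated molecules; all barriers here are electronic energies from one level, B3LYP-D3(BJ)/def2-SVP; each structure is the one optimised in the gas phase, with the solvent model added by a single-point calculation.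

In the gas phase the calculation gives 15.1 kcal/mol for the trifluoromethyl member and 19.5 kcal/mol for the methyl member; between the two lies a gap of 4.4 kcal/mol, the trifluoromethyl member being the lower.

The trifluoromethyl member comes to a barrier of 15.2 kcal/mol in a conductor-like polarizable continuum model of toluene, the methyl member to one of 20.2 kcal/mol: the two lie 5.0 kcal/mol apart, and the trifluoromethyl member has the lower barrier.

Going from the gas phase to the conductor-like model of toluene, the barrier of the trifluoromethyl member moves by +0.1 kcal/mol, that of the methyl member by +0.7 kcal/mol; taken as the methyl member's barrier less the trifluoromethyl member's, the gap is +4.4 kcal/mol in the gas phase and +5.0 kcal/mol in the conductor-like model of toluene, a move of 0.6 kcal/mol.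

Across 533 counted pairs of 315 reactions in this class, a gap moves by 0.2 kcal/mol in the median where a barrier moves by 0.7 kcal/mol (sizes alone), and by 0.5 kcal/mol or less in eight pairs of ten; where the gap is called in the gas phase, in 344 pairs, the order holds in the conductor-like model of toluene in 320, turns in none and is too close to call in 24; this pair is among those counted.

For a further pair of this class, take the gap in the gas phase as the estimate of the gap in the conductor-like model of toluene, usually to within 0.5 kcal/mol; against a gap's 0.2 kcal/mol, a barrier's own median move is 0.7 kcal/mol: twice as much or more; how true the continuum model is lies outside these numbers.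

With 0.6 kcal/mol, the move of this pair's gap lies beyond the allowance of 0.5 kcal/mol; and the order stands: the lower barrier is the trifluoromethyl member's in the gas phase and in the conductor-like model of toluene.

How often such an estimate holds was counted on some computed cases of the class; for further cases it may hold less often.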